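`CC(C)/[CH:5]=[S+:1]/[O-:2].C/[CH:3]=[CH:9]/c1ccoc1>>CC(C)[C@H:5]1[S:1][O:2][C@H:9](c2ccoc2)[C@H:3]1C`

`CC(C)/[CH:5]=[S+:1]/[O-:2].C/[CH:3]=[CH:9]/C(F)(F)F>>CC(C)[C@H:5]1[S:1][O:2][C@H:9](C(F)(F)F)[C@H:3]1C`

Each of the two reactions drawn here, read from left to right, is a 1,3-dipolar cycloaddition of a sulfine (a thiocarbonyl oxide) to an alkene.

One change separates the two: C9 of the alkene bears a 3-furyl ring in the 3-furyl member and a trifluoromethyl group in the trifluoromethyl member. The rest of the drawing is shared, and I note it once. In the sulfine, C5 carries an isopropyl group and is double-bonded to S1; S1 has the formal plus charge, and O2, singly bonded to S1, has the formal minus charge. The alkene's double bond joins C3 and C9, and C3 carries a methyl group.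

Two bonds form in each reaction: C5-C3 and O2-C9. C5-S1 drops to a single bond, and C3-C9 drops to a single bond. Nothing breaks outright in the drawing. The changed group sits directly on a reacting atom: C9 is the carbon at the end of the new O2-C9 bond.

Each product is a neutral, saturated ring of five atoms, running S1, O2, C9, C3, C5 and back to S1. Its substituents are the isopropyl group on C5, the methyl group on C3 and, on C9, the group that defines the member. C3, C5 and C9 are stereocentres as drawn.

A gap is called only where it is larger than 1.0 kcal/mol; the energies in both media rest on the geometries optimised in the gas phase; the barriers are given in electronic energy, all of them at B3LYP-D3(BJ)/def2-SVP; the zero of both barriers is the separated molecules.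

The barriers in the gas phase are 7.5 kcal/mol for the 3-furyl member and 9.6 kcal/mol for the trifluoromethyl member: the two lie 2.1 kcal/mol apart, and the 3-furyl member has the lower barrier.

For the 3-furyl member the barrier in a conductor-like polarizable continuum model of toluene is 8.4 kcal/mol, for the trifluoromethyl member it is 10.8 kcal/mol: the 3-furyl member has the lower barrier, by 2.4 kcal/mol.

The change from the gas phase to the conductor-like model of toluene moves the 3-furyl member's barrier by +0.9 kcal/mol and the trifluoromethyl member's by +1.2 kcal/mol: the gap (the trifluoromethyl member's barrier less the 3-furyl member's) goes from +2.1 kcal/mol to +2.4 kcal/mol and so moves by 0.3 kcal/mol.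

Across 436 counted pairs of 356 reactions in this class, the same change of medium moves a barrier by 1.2 kcal/mol in the median and a pair's gap by 0.3 kcal/mol, sizes without sign; eight of ten gaps move by 0.6 kcal/mol or less; among the 297 pairs with a called gap in the gas phase the order is the same in the conductor-like model of toluene for 272, the other way round for none and too close to call for 25; the count takes in this pair too.

As for a further pair of this class, the gap in the conductor-like model of toluene is usually found within 0.6 kcal/mol of the gap in the gas phase; the barriers themselves move at least twice as far: 1.2 kcal/mol in the median against 0.3 kcal/mol; how true the continuum model is lies outside these numbers.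

With 0.3 kcal/mol, the move of this pair's gap lies within the allowance of 0.6 kcal/mol; and the order stands: the lower barrier is the 3-furyl member's in the gas phase and in the conductor-like model of toluene.

How often such an estimate holds was counted on some computed cases of the class; for further cases it may hold less often.

The members are compared by their endo transition states, and the exo ones are left out. Endo and exo go by the alkene's methyl group here, and not by its trifluoromethyl or aryl group. The def2-SVP basis is too small for the bonds of oxidised sulfur. The gas-phase barriers are better taken from ωB97M-V/def2-TZVP, which on the same geometries gives 19.0 kcal/mol for the 3-furyl member and 21.7 kcal/mol for the trifluoromethyl member.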